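Question: how high is the barrier, and what does the transition state look like, when the aminooxy group of `C#CC(=O)ON` shifts from the acyl carbon to the terminal alkyne carbon to give `NOC=C=C=O`?

The forecaster could see the two drawn structures, the list of bonds that change, the method and the medium. It could see no energy, no distance and no bond order from the calculation. The labelled reaction is `N[O:9][C:3](=O)[C:6]#[CH:1]>>N[O:9][CH:1]=[C:6]=[C:3]=O`. Read off the drawing, O9 is bonded to the acyl carbon C3, C3 carries its carbonyl oxygen and is joined to C6, and C6 is triply bonded to C1, which bears a hydrogen. In the step C3-O9 breaks and O9-C1 forms. The chain of C1, C6 and C3 ends as a cumulated chain that closes with the carbonyl oxygen. The reacting atoms O9, C3, C6 and C1 form a ring of four atoms at the transition state.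

The forecaster reasoned that the migrating oxygen would have to pass over the pi system while one bond breaks and the other forms in a single motion. It reasoned that a four-centre shift of this kind should offer poor orbital overlap, so the barrier should be high. The forecaster argued that C1 would have to bend away from its linear alkyne arrangement as it picks up the oxygen, and that this should add to the cost. The forecaster judged the aminooxy group a poor leaving group, so it expected no assistance that would ease the climb. For the geometry the forecaster pictured the oxygen bridging the two carbons. It expected the breaking bond to be stretched beyond a normal single bond, and it expected the forming bond to be slightly shorter than the breaking one. The position of the transition state along the path was guessed to be central.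

Now the calculation, beginning with the geometry. The breaking bond starts from a C3-O9 distance of 1.35 Å at the reactant end of the path, and the forming bond ends at an O9-C1 distance of 1.35 Å at the product end of the path. The optimised saddle point has an O9-C1 distance of 1.92 Å at the transition state. For this forming bond, the forecast of 1.85 Å for O9-C1 came out 0.07 Å too short, which counts as a hit. The bond between the oxygen and the acyl carbon shows a C3-O9 distance of 1.90 Å. The forecast of 1.95 Å for C3-O9 came out 0.05 Å too long, which counts as a hit. The saddle point carries a single imaginary frequency of 346i cm-1, and of the stretching of the two forming and breaking bonds in the imaginary mode, O9-C1 makes up 74%.

How far has each bond come at that point? A word on definitions is needed here: bond orders are Wiberg bond orders in the IAO basis and charges are IAO charges. The computed structure has an O9-C1 bond order of 0.44 at the transition state and a C3-O9 bond order of 0.38. Counted as progress, O9-C1 has made 37% of its change in bond order, while C3-O9 has made 68% of its change in bond order. The carbon chain goes along with a C6-C1 bond order of 2.23 and a C3-C6 bond order of 1.24. For the two bonds to oxygen, on average the two forming and breaking bonds stand at 53% of their change in bond order. On where the saddle point lies along the path, the blind forecast that the transition state would be central holds: the transition state is central.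

The migrating oxygen goes from a charge of -0.24 e on O9 at the reactant end of the path to a charge of -0.37 e on O9 at the transition state. The terminal carbon goes from a charge of -0.14 e on C1 at the reactant end of the path to a charge of 0.01 e on C1 at the transition state.

What remains is the energy. The convention is this: the level is B3LYP-D3(BJ)/def2-SVP in the gas phase and the energies are given in electronic energy, unless something else is named; a barrier is counted from the minimum at the reactant end of the path. Between the two ends the calculation finds a reaction energy of 6.2 kcal/mol in electronic energy between the minima at the two ends of the path at B3LYP-D3(BJ)/def2-SVP in the gas phase. Single points on the same structures yield a barrier in electronic energy above the minimum at the reactant end of the path at M06-2X/def2-TZVP//B3LYP-D3(BJ)/def2-SVP in the gas phase that comes to 70.7 kcal/mol. A second functional returns a barrier in electronic energy above the minimum at the reactant end of the path at ωB97M-V/def2-TZVP//B3LYP-D3(BJ)/def2-SVP in the gas phase that comes to 67.9 kcal/mol. The method of the geometry itself has a barrier in electronic energy above the minimum at the reactant end of the path at B3LYP-D3(BJ)/def2-SVP in the gas phase that comes to 63.5 kcal/mol. As to the height of the climb, the blind forecast of 52.0 kcal/mol for the barrier in electronic energy above the minimum at the reactant end of the path at B3LYP-D3(BJ)/def2-SVP in the gas phase came out 11.5 kcal/mol too low.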